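What stands on the reacting atoms? In `[CH:3]#[N+:8][NH-:7]` the three atoms C3, N8 and N7 lie in a chain: C3 carries one hydrogen, N8 the formal positive charge, and N7 one hydrogen and the formal negative charge. In `C/[CH:1]=[CH:9]/C#N` the double bond joins C1, which bears a methyl group, and C9, which bears a cyano group; the two groups are drawn trans.

Which bonds must change to reach `C[C@@H:1]1[NH:7][N:8]=[CH:3][C@H:9]1C#N`? C3-C9 forms and N7-C1 forms. The triple bond C3-N8 drops to a double bond, and C9-C1 drops to a single bond. The reacting atoms make a ring of five atoms at the transition state.

What would one say of the energies from the drawings alone? The forecaster reasoned that two sigma bonds are paid for with the pi bond of the alkene and one component of the triple bond, so that the step should release much energy. It reasoned that closing the ring and losing the delocalization of the three-atom chain would give some of this back. For the barrier, the forecaster argued that a small frontier orbital gap should keep it low, and that the cyano group would help. The forecaster thought that the methyl group and the substitution at both alkene carbons would slow the approach. It reasoned that joining the cyano-bearing carbon to the chain's carbon end should carry a penalty against the other orientation.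

How are the energies counted? Throughout, the level is ωB97M-V/def2-TZVP//B3LYP-D3(BJ)/def2-SVP in the gas phase and the energies are given in electronic energy, unless something else is named; a barrier is counted from the separated molecules.

How high is the climb? For this saddle point the calculation finds a barrier in electronic energy above the separated molecules at ωB97M-V/def2-TZVP//B3LYP-D3(BJ)/def2-SVP in the gas phase that comes to 6.6 kcal/mol. The blind forecast of 13.0 kcal/mol for the barrier in electronic energy above the separated molecules at ωB97M-V/def2-TZVP//B3LYP-D3(BJ)/def2-SVP in the gas phase was 6.4 kcal/mol too high.

What does the ring closure give back? The product side comes out with a reaction energy of -64.8 kcal/mol in electronic energy between the separate, relaxed molecules of the two sides at ωB97M-V/def2-TZVP//B3LYP-D3(BJ)/def2-SVP in the gas phase. On this second quantity, the blind forecast of -55.0 kcal/mol for the reaction energy in electronic energy between the separate, relaxed molecules of the two sides at ωB97M-V/def2-TZVP//B3LYP-D3(BJ)/def2-SVP in the gas phase was 9.8 kcal/mol too high.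

What do other levels make of the same geometries? Side by side, the barrier in electronic energy above the separated molecules in the gas phase, always with the saddle point and the minima on both sides as optimised at B3LYP-D3(BJ)/def2-SVP, comes to 3.6 kcal/mol at B3LYP-D3(BJ)/def2-SVP, 8.8 kcal/mol at B3LYP/6-31G(d), 4.6 kcal/mol at PBE0-D3(BJ)/def2-TZVP and 6.6 kcal/mol at ωB97M-V/def2-TZVP. Against the geometry's own level, going from B3LYP-D3(BJ)/def2-SVP to B3LYP/6-31G(d)//B3LYP-D3(BJ)/def2-SVP, in electronic energy in the gas phase, raises the barrier, counted from the separated molecules, by 5.1 kcal/mol.

What does a surrounding medium do? With one acetonitrile model, going from the gas phase to a conductor-like polarizable continuum model of acetonitrile at B3LYP-D3(BJ)/def2-SVP, in electronic energy, raises the barrier, counted from the separated molecules, by 1.9 kcal/mol. With the other, going from the gas phase to the SMD (solvation model based on density) continuum model of acetonitrile at B3LYP-D3(BJ)/def2-SVP, in electronic energy, raises the barrier, counted from the separated molecules, by 1.2 kcal/mol. For toluene, going from the gas phase to the SMD (solvation model based on density) continuum model of toluene at B3LYP-D3(BJ)/def2-SVP, in electronic energy, moves the barrier, counted from the separated molecules, by 0.5 kcal/mol, which counts as about the same.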